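`CC(=O)[CH:7]=[N+:6]=[N-:5].C[C:9](CO)=[CH2:4]`

Let us draw the ring of atoms in which the bonds change: C7, N6, N5, C4 and C9, five reacting atoms at the saddle point, with the acetyl carbonyl group s-trans to the reacting C7-N6 double bond. On the left of the board we have `CC(=O)[CH:7]=[N+:6]=[N-:5]`, where C7 bears the acetyl group and N5 is the terminal nitrogen with the formal negative charge. Beside it stands `C[C:9](CO)=[CH2:4]`, whose C9 bears a methyl and a hydroxymethyl group, while C4 is the methylene end. The product is `CC(=O)[C@@H:7]1[N:6]=[N:5][CH2:4][C@@:9]1(C)CO`.

What has to happen? C7-C9 forms and N5-C4 forms, two new bonds. C7-N6 drops to a single bond, and C9-C4 drops to a single bond as well. The product as drawn holds a five-membered ring with a nitrogen-nitrogen double bond in it.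

We now need an energy, and with it a convention: barriers are counted from the separated molecules; unless something else is named they are given in electronic energy, in the gas phase, at B3LYP-D3(BJ)/def2-SVP. All the stationary points were optimised there, and every other level we write down is a single point on those structures.

Two questions go on the board. What does each of the other levels do to the barrier of this one step? And how high is the barrier at each of them?

We take the shifts as the names of the levels suggest. To begin, going from B3LYP-D3(BJ)/def2-SVP to M06-2X/6-311+G(d,p)//B3LYP-D3(BJ)/def2-SVP, in electronic energy in the gas phase, raises the barrier, counted from the separated molecules, by 5.7 kcal/mol. With the same basis set and the next name, going from B3LYP-D3(BJ)/def2-SVP to ωB97X-D/6-311+G(d,p)//B3LYP-D3(BJ)/def2-SVP, in electronic energy in the gas phase, raises the barrier, counted from the separated molecules, by 6.8 kcal/mol. Then we walk through the other two basis sets on our list: going from B3LYP-D3(BJ)/def2-SVP to ωB97X-D/def2-SVP//B3LYP-D3(BJ)/def2-SVP, in electronic energy in the gas phase, raises the barrier, counted from the separated molecules, by 3.9 kcal/mol. Finally, going from B3LYP-D3(BJ)/def2-SVP to ωB97X-D/def2-TZVP//B3LYP-D3(BJ)/def2-SVP, in electronic energy in the gas phase, raises the barrier, counted from the separated molecules, by 9.4 kcal/mol.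

Now the heights themselves, in the same order. Our starting entry is a 12.9 kcal/mol barrier in electronic energy above the separated molecules at B3LYP-D3(BJ)/def2-SVP in the gas phase. Next to it we write an 18.6 kcal/mol barrier in electronic energy above the separated molecules at M06-2X/6-311+G(d,p)//B3LYP-D3(BJ)/def2-SVP in the gas phase. Below that the calculation gives a 19.8 kcal/mol barrier in electronic energy above the separated molecules at ωB97X-D/6-311+G(d,p)//B3LYP-D3(BJ)/def2-SVP in the gas phase. The fourth line of the board is a 16.8 kcal/mol barrier in electronic energy above the separated molecules at ωB97X-D/def2-SVP//B3LYP-D3(BJ)/def2-SVP in the gas phase. The column closes with a 22.4 kcal/mol barrier in electronic energy above the separated molecules at ωB97X-D/def2-TZVP//B3LYP-D3(BJ)/def2-SVP in the gas phase.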